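`Brc1ccc(/[CH:7]=[CH:2]/[CH2:9][B:4]2OCCO2)cc1>>Brc1ccc([C@H:7]([CH:2]=[CH2:9])[B:4]2OCCO2)cc1`

`c1ccc(C/[CH:7]=[CH:2]/[CH2:9][B:4]2OCCO2)cc1>>c1ccc(C[C@@H:7]([CH:2]=[CH2:9])[B:4]2OCCO2)cc1`

As drawn, from left to right, either reaction is a 1,3-borotropic shift of an allylboron compound.

The single change between the two structures is the group on C7: a 4-bromophenyl group in the 4-bromophenyl member, a benzyl group in the benzyl member. In the 4-bromophenyl member, a benzene ring is bonded straight to C7, with the bromine on the ring position opposite that bond. In the benzyl member, a methylene carbon stands between C7 and an unsubstituted phenyl ring. Everything else in the drawings is shared.

Each reactant has a three-carbon chain, C7, C2, C9. C2-C7 is drawn as a double bond, C9 is a methylene carbon, and B4 is attached to C9. The boron-containing ring has five members: the boron, two oxygens and two methylene carbons. It stays intact in both members.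

The bond changes are the same in both members: B4-C7 forms and B4-C9 breaks, which carries the boron from one end of the chain to the other. C2-C7 drops to a single bond, and C9-C2 rises to a double bond. That places the changed group directly on an atom that gains a bond.

In each product, C7 is a stereocentre carrying the changed group, a hydrogen, B4 and a vinyl group made up of C2 and C9, with C9 as its terminal methylene.

The zero of both barriers is the reactant at its lowest located minimum; the level and the medium stay the same throughout: B3LYP-D3(BJ)/def2-SVP, in the gas phase; each structure is optimised at B3LYP-D3(BJ)/def2-SVP, and the harmonic frequencies are computed on it at the same level; at 1.0 kcal/mol or less a gap counts as too close to call; a zero-point-corrected energy holds the electronic energy and the zero-point energy of the harmonic vibrations.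

For the 4-bromophenyl member the barrier in electronic energy is 42.0 kcal/mol, for the benzyl member it is 40.5 kcal/mol: the benzyl member has the lower one, by 1.5 kcal/mol.

In the zero-point-corrected energy the barrier is 41.0 kcal/mol for the 4-bromophenyl member and 39.4 kcal/mol for the benzyl member; the benzyl member's is the lower by 1.6 kcal/mol.

The 4-bromophenyl member's barrier moves by -1.0 kcal/mol from electronic energy to the zero-point-corrected energy, the benzyl member's by -1.1 kcal/mol: the gap (the benzyl member's barrier less the 4-bromophenyl member's) goes from -1.5 kcal/mol to -1.6 kcal/mol and so moves by 0.1 kcal/mol.

With 90 pairs of 91 reactions of this class counted, the sizes of the moves have these medians: 0.7 kcal/mol for a barrier, 0.2 kcal/mol for a gap; for eight of ten gaps the move is 0.4 kcal/mol or less; of the 56 pairs whose gap is called in electronic energy, the order is kept in the zero-point-corrected energy by 54, turned round by none and too close to call for 2; this pair is one of those counted.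

When a further pair of the class is taken up, the gap in the zero-point-corrected energy is estimated as the gap in electronic energy, plus or minus 0.4 kcal/mol in eight cases of ten; against a gap's 0.2 kcal/mol, a barrier's own median move is 0.7 kcal/mol: twice as much or more; how true the harmonic treatment is lies outside these numbers.

With 0.1 kcal/mol, the move of this pair's gap lies within the 0.4 kcal/mol that eight of ten keep; the benzyl member has the lower barrier in electronic energy and in the zero-point-corrected energy alike: the order holds.

How often such an estimate holds was counted on some computed cases of the class; for further cases it may hold less often.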